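Bonds to make and break in `C=C/[CH:9]=[N+:8](\C)[CH2-:3].C[C:5]#[C:1]Br>>C=C[C@H:9]1[N:8](C)[CH2:3][C:1](Br)=[C:5]1C`: C9-C5 forms and C3-C1 forms, and nothing is drawn as breaking outright. C9-N8 drops to a single bond and C5-C1 drops to a double bond. N8-C3 is drawn single on both sides, so the drawing gives it no change.

Now the partners, one at a time, for later me. The ylide `C=C/[CH:9]=[N+:8](\C)[CH2-:3]` has its reacting stretch in C9, N8 and C3. C9 carries a hydrogen and the vinyl group and is double-bonded to N8. N8 carries a methyl group and the formal plus charge. C3 is a methylene end with the formal minus charge. The alkyne `C[C:5]#[C:1]Br` brings C5, which carries a methyl group, and C1, which carries bromine, joined by the triple bond.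

Pairing as drawn: C9 goes to C5 and C3 goes to C1. The methyl-bearing alkyne carbon ends up bonded to the vinyl-bearing carbon, and the bromine-bearing carbon ends up bonded to the methylene carbon.

The product `C=C[C@H:9]1[N:8](C)[CH2:3][C:1](Br)=[C:5]1C` is a ring. Walking round it gives N8, C3, C1, C5 and C9, which makes five ring atoms. Its one ring double bond is C1-C5, with bromine on C1 and methyl on C5. N8 is a neutral amine nitrogen with its methyl group still on it, and the formal charges of the ylide are gone. C9 is now a stereocentre holding the vinyl group, a hydrogen, N8 and C5. The vinyl double bond is carried through untouched.

At the saddle point the reacting atoms form a ring of five atoms. What does it cost to get there?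

Each number in a solvent rests on single points at the gas-phase geometries, in electronic energy at B3LYP-D3(BJ)/def2-SVP, and is set against the gas phase; the barrier is counted from the complex of the two partners; up to 0.5 kcal/mol counts as about the same. For this ring closure, the calculation gives a barrier of 4.6 kcal/mol in the gas phase. For acetonitrile, the conductor-like model raises the barrier by 0.1 kcal/mol; SMD lowers it by 0.4 kcal/mol: both count as about the same as in the gas phase. For toluene, the conductor-like model raises the barrier by 0.1 kcal/mol; SMD lowers it by 0.4 kcal/mol: both count as about the same as in the gas phase. In the conductor-like model the barrier comes out about the same in acetonitrile and in toluene: 0.0 kcal/mol apart. The charges are IAO charges. The labelled atoms are C9, N8 and C3 of the ylide and C5 and C1 of the alkyne: C9-C5 and C3-C1 form, C9-N8 drops to a single bond and C5-C1 drops to a double bond. The labelled atoms bear about as much charge, whatever its sign, at the transition state as at the reactant end of the path. Of every 100 steps computed alike whose labelled atoms bear about as much charge, signs aside, at the transition state, acetonitrile in the conductor-like model lowers the barrier in 51, leaves it about the same in 33 and raises it in 16: this step is one of the 33 with about the same barrier; in SMD acetonitrile leaves this step's barrier about the same.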